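Start with the two molecules as drawn, `CCCC[S:1]C` and `C=CC[CH2:3][Br:9]`. What sits on the reacting atoms? S1 carries a methyl group and a butyl chain. C3 is a methylene carbon that holds Br9 at one end and a chain at the other. That chain ends in a terminal double bond, and one further methylene group stands between C3 and that double bond.

Now write the whole step down, and keep your eye on the labels: `CCCC[S:1]C.C=CC[CH2:3][Br:9]>>C=CC[CH2:3][S@+:1](C)CCCC.[Br-:9]`. You can read the changes straight off it. S1-C3 forms and C3-Br9 breaks. S1 ends up with three carbon groups and a positive charge, and Br9 leaves as an anion, so two neutral molecules have become two ions.

The step drawn here, read from left to right, is a bimolecular alkylation of a sulfide by an alkyl halide to a sulfonium salt.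

What would you expect from the structures alone? The forecaster reasoned that a soft and polarizable sulfur would attack an open primary carbon. The double bond should give the transition state no help across that methylene group. The forecaster judged that bromide would be a good leaving group. It thought the polar medium would stabilise the charges separating in the transition state. For the products, the forecaster argued that solvation of the two ions would roughly compensate the cost of separating charge. It thought the new carbon-sulfur bond would be somewhat weaker than the carbon-bromine bond it replaced. The forecaster expected the separated ions to end below the starting molecules.

So how high is the barrier? We need a convention before you can answer that. Energies are given in electronic energy at ωB97M-V/def2-TZVP//B3LYP-D3(BJ)/ma-def2-SVP (with p functions on hydrogen) in a conductor-like polarizable continuum model of acetonitrile, unless something else is named, and a barrier is counted from the separated molecules; the geometries were optimised in that medium too.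

The calculation arrives at a barrier in electronic energy above the separated molecules at ωB97M-V/def2-TZVP//B3LYP-D3(BJ)/ma-def2-SVP (with p functions on hydrogen) in a conductor-like polarizable continuum model of acetonitrile that comes to 17.6 kcal/mol. The blind forecast of 24.0 kcal/mol for the barrier in electronic energy above the separated molecules at ωB97M-V/def2-TZVP//B3LYP-D3(BJ)/ma-def2-SVP (with p functions on hydrogen) in a conductor-like polarizable continuum model of acetonitrile lies 6.4 kcal/mol over the calculated value.

But is that the only number you could call the barrier? Let us walk along the kinds of energy for this one saddle point. Vibration enters next, with a barrier in electronic energy with zero-point energy above the separated molecules at ωB97M-V/def2-TZVP//B3LYP-D3(BJ)/ma-def2-SVP (with p functions on hydrogen) in a conductor-like polarizable continuum model of acetonitrile that comes to 17.7 kcal/mol.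

What about enthalpy? The enthalpy of activation is what it costs in heat, at constant pressure, to bring the separated molecules to the saddle point. Here you find a barrier in enthalpy above the separated molecules at ωB97M-V/def2-TZVP//B3LYP-D3(BJ)/ma-def2-SVP (with p functions on hydrogen) in a conductor-like polarizable continuum model of acetonitrile that comes to 18.1 kcal/mol.

And the free energy? Here you meet a barrier in free energy (harmonic, 1 atm) above the separated molecules at ωB97M-V/def2-TZVP//B3LYP-D3(BJ)/ma-def2-SVP (with p functions on hydrogen) in a conductor-like polarizable continuum model of acetonitrile that comes to 28.2 kcal/mol. Treat the low modes in Grimme's way and you have a barrier in free energy (low modes after Grimme, 1 atm) above the separated molecules at ωB97M-V/def2-TZVP//B3LYP-D3(BJ)/ma-def2-SVP (with p functions on hydrogen) in a conductor-like polarizable continuum model of acetonitrile that comes to 30.0 kcal/mol. Go back to the harmonic modes, change the standard state, and you read a barrier in free energy (harmonic, 1 M) above the separated molecules at ωB97M-V/def2-TZVP//B3LYP-D3(BJ)/ma-def2-SVP (with p functions on hydrogen) in a conductor-like polarizable continuum model of acetonitrile that comes to 26.3 kcal/mol. Make both changes at once and you arrive at a barrier in free energy (low modes after Grimme, 1 M) above the separated molecules at ωB97M-V/def2-TZVP//B3LYP-D3(BJ)/ma-def2-SVP (with p functions on hydrogen) in a conductor-like polarizable continuum model of acetonitrile that comes to 28.1 kcal/mol.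

Now hold the structures still and change only the method used for the energy. With the saddle point and the minima on both sides kept as optimised at B3LYP-D3(BJ)/ma-def2-SVP (with p functions on hydrogen), the barrier in electronic energy above the separated molecules in a conductor-like polarizable continuum model of acetonitrile comes to 11.2 kcal/mol at B3LYP-D3(BJ)/ma-def2-SVP (with p functions on hydrogen), 18.0 kcal/mol at M06-2X/def2-TZVP, 18.2 kcal/mol at ωB97X-D/def2-TZVP and 17.6 kcal/mol at ωB97M-V/def2-TZVP.

Where does the step lead? The path ends with a -11.2 kcal/mol reaction energy in electronic energy between the minima at the two ends of the path at ωB97M-V/def2-TZVP//B3LYP-D3(BJ)/ma-def2-SVP (with p functions on hydrogen) in a conductor-like polarizable continuum model of acetonitrile. The same path carries a -11.5 kcal/mol reaction energy in electronic energy between the minima at the two ends of the path at B3LYP-D3(BJ)/ma-def2-SVP (with p functions on hydrogen) in a conductor-like polarizable continuum model of acetonitrile. The two sides, taken apart, show a -8.5 kcal/mol reaction energy in electronic energy between the separate, relaxed molecules of the two sides at ωB97M-V/def2-TZVP//B3LYP-D3(BJ)/ma-def2-SVP (with p functions on hydrogen) in a conductor-like polarizable continuum model of acetonitrile. As for where the products end, the blind forecast of -6.0 kcal/mol for the reaction energy in electronic energy between the separate, relaxed molecules of the two sides at ωB97M-V/def2-TZVP//B3LYP-D3(BJ)/ma-def2-SVP (with p functions on hydrogen) in a conductor-like polarizable continuum model of acetonitrile lies 2.5 kcal/mol over the calculated value.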